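`[H]/N=[CH:3]/[C:4](N)(O)[CH:9]=O`

To be made: C9-H3. To be broken: C3-H3 and C4-C9. The reaction as drawn: `[H]/N=[CH:3]/[C:4](N)(O)[CH:9]=O>>N=[C:3]=[C:4](N)O.O=[CH2:9]`. Sorted by what happens to the bonds, this step stands with steps that start from one molecule, from two public data sets, recomputed at one level, in which likewise a carbon-hydrogen bond forms, a carbon-carbon bond breaks, a carbon-hydrogen bond breaks and a carbon-carbon single bond becomes a double bond. Membership goes by the changing bonds and by which of them share an atom, not by what else the molecule bears; the largest member has 10 non-hydrogen atoms.

The starting molecule has a chain of three carbons, C3, C4 and C9. C3 is an imine carbon: it bears H3 and a double bond to a nitrogen that carries its own hydrogen. C4, the middle carbon, bears an amino group and a hydroxy group beside its two carbon neighbours. C9 is an aldehyde carbon, with a double bond to oxygen and one hydrogen of its own. In the step, C3-H3 breaks and C9-H3 forms. C4-C9 breaks in the same step, and the chain parts into two molecules. C4-C3 rises to a double bond. At the saddle point the reacting atoms C3, C4, C9 and H3 form a ring of four atoms. One product is formaldehyde, `[CH2:9]=O`, in which C9 now bears two hydrogens. The other is the ketenimine `N=[C:3]=[C:4](N)O`: C3 now bears two double bonds, one to nitrogen and one to C4, and no hydrogen, and C4 bears that double bond beside its amino and hydroxy groups.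

Measured from the minimum at the reactant end of the path, the two barriers share one level, B3LYP-D3(BJ)/def2-SVP in the gas phase, which also gave geometries and harmonic frequencies; in this class one molecule passes through the saddle point. At absolute zero the vibrations still hold energy, the zero-point energy; its change up to the saddle point corrects the electronic barrier. For this step the calculation gives 69.7 kcal/mol in electronic energy and 65.5 kcal/mol with zero-point energy: its correction is -4.2 kcal/mol. Counted over 270 of the class's steps, the correction has a median of -3.7 kcal/mol; the middle four fifths reach from -5.7 kcal/mol to -2.9 kcal/mol; the step told here lies inside that range. With only the electronic barrier of a further step in hand: take off 3.7 kcal/mol, keep 2.0 kcal/mol as margin; at least four of five counted steps lay inside. What the median correction gives here, 66.0 kcal/mol, misses the computed 65.5 kcal/mol by 0.5 kcal/mol: inside the margin.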